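Two bonds have to be made in `CCC(=O)[C:6](COC/[CH:3]=[CH:5]/[CH:7]=[CH2:2])=[CH2:1]>>CCC(=O)[C@@:6]12COC[C@@H:3]1[CH:5]=[CH:7][CH2:2][CH2:1]2`: C2-C1 and C3-C6. No bond has to be broken outright. As drawn, C2-C7, C5-C3 and C1-C6 each drop to a single bond, and C7-C5 rises to a double bond. As drawn, from left to right, this step is an intramolecular Diels-Alder reaction. C3 and C6 are linked from the outset through a chain of two methylene groups and the ether oxygen, and C6 also carries the carbonyl group with its ethyl end. The product holds a six-membered carbocycle and a five-membered ring containing that oxygen, and the two rings share C3-C6.

The saddle point and the minima on both sides were optimised at B3LYP-D3(BJ)/def2-SVP in the gas phase; every other level here is a single point on those geometries. At that saddle point the ring fusion at C3-C6 is cis, and the carbonyl group on C6 is s-cis. What remains open is numerical. How high is the barrier at the level of the geometry, how far does each other level shift it, and what becomes of the reaction energy?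

Barriers are counted from the reactant at its lowest located minimum; unless something else is named they are given in electronic energy, in the gas phase, at B3LYP-D3(BJ)/def2-SVP. Four other levels stand beside that one, and the shifts come before the barriers themselves. Beginning with the basis set alone, going from B3LYP-D3(BJ)/def2-SVP to B3LYP-D3(BJ)/def2-TZVP//B3LYP-D3(BJ)/def2-SVP, in electronic energy in the gas phase, raises the barrier, counted from the reactant at its lowest located minimum, by 3.0 kcal/mol. Turning to a second functional, going from B3LYP-D3(BJ)/def2-SVP to M06-2X/6-311+G(d,p)//B3LYP-D3(BJ)/def2-SVP, in electronic energy in the gas phase, raises the barrier, counted from the reactant at its lowest located minimum, by 4.1 kcal/mol. With the basis set exchanged once more, going from B3LYP-D3(BJ)/def2-SVP to M06-2X/def2-TZVP//B3LYP-D3(BJ)/def2-SVP, in electronic energy in the gas phase, raises the barrier, counted from the reactant at its lowest located minimum, by 5.2 kcal/mol. For a third functional, on the basis set of the geometry's own level, going from B3LYP-D3(BJ)/def2-SVP to ωB97X-D/def2-SVP//B3LYP-D3(BJ)/def2-SVP, in electronic energy in the gas phase, raises the barrier, counted from the reactant at its lowest located minimum, by 4.2 kcal/mol.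

With the shifts in hand, the barriers can be set out level by level. Keeping the structures of the saddle point and of the minima on both sides as B3LYP-D3(BJ)/def2-SVP gave them, the barrier in electronic energy above the reactant at its lowest located minimum in the gas phase is 16.6 kcal/mol at B3LYP-D3(BJ)/def2-SVP, 19.6 kcal/mol at B3LYP-D3(BJ)/def2-TZVP, 20.7 kcal/mol at M06-2X/6-311+G(d,p), 21.8 kcal/mol at M06-2X/def2-TZVP and 20.8 kcal/mol at ωB97X-D/def2-SVP.

Now the energy of the whole step, in the same order of levels. The calculation has a reaction energy in electronic energy between the separate, relaxed molecules of the two sides at B3LYP-D3(BJ)/def2-SVP in the gas phase that comes to -33.7 kcal/mol. Next stands a reaction energy in electronic energy between the separate, relaxed molecules of the two sides at B3LYP-D3(BJ)/def2-TZVP//B3LYP-D3(BJ)/def2-SVP in the gas phase that comes to -28.1 kcal/mol. Then come a reaction energy in electronic energy between the separate, relaxed molecules of the two sides at M06-2X/6-311+G(d,p)//B3LYP-D3(BJ)/def2-SVP in the gas phase that comes to -36.5 kcal/mol and a reaction energy in electronic energy between the separate, relaxed molecules of the two sides at M06-2X/def2-TZVP//B3LYP-D3(BJ)/def2-SVP in the gas phase that comes to -34.8 kcal/mol. The series closes with a reaction energy in electronic energy between the separate, relaxed molecules of the two sides at ωB97X-D/def2-SVP//B3LYP-D3(BJ)/def2-SVP in the gas phase that comes to -42.4 kcal/mol.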